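Which groups sit on or next to the reacting atoms in `[CH:7]#[N+:6][S-:2].c1ccc([C:9](c2ncco2)=[O:4])cc1>>c1ccc([C@@:9]2(c3ncco3)[CH:7]=[N:6][S:2][O:4]2)cc1`? On the left, C7 carries one hydrogen and a triple bond to N6, and N6 is joined to S2; N6 bears a formal positive charge and S2 a formal negative charge. The other molecule is a ketone: C9 holds a double bond to O4, a phenyl ring and an oxazole ring, which it meets at the oxazole carbon lying between that ring's nitrogen and oxygen.

As drawn, from left to right, this step is a 1,3-dipolar cycloaddition of a nitrile sulfide to a carbonyl group. This way round is one of two ways in which these two partners could add; calculation alone does not settle which way such partners take in an experiment.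

Which bonds change, and between which atoms? Two bonds form: C7-C9 joins the end carbon of the nitrile sulfide to the carbonyl carbon, and S2-O4 joins its sulfur to the carbonyl oxygen. C9-O4 drops to a single bond. C7-N6, a triple bond on the left, is drawn as a double bond on the right.

What does the product hold at these atoms? C9, C7, N6, S2 and O4 make up a five-membered ring, and the drawing of the product carries no formal charges. C9 has four different neighbours where the ketone gave it three, and the product is drawn with one defined configuration at that carbon.

A barrier is counted from the separated molecules; the structures are the gas-phase ones throughout, and a solvent model is laid on them in single-point calculations; the level is B3LYP-D3(BJ)/def2-SVP throughout, and the kind of energy is electronic. The barrier of this step is 13.9 kcal/mol in the gas phase, 18.4 kcal/mol in a conductor-like polarizable continuum model of acetonitrile: a change of +4.5 kcal/mol. Looking at all 49 counted steps of this class, the barrier shifts by a median of +3.8 kcal/mol, in eight of ten steps by +2.1 kcal/mol to +5.4 kcal/mol; this step does not belong to those counted and lies within that span; most steps with a note of their own were left out of such counts, and so was this one. Should a further step of the class come up, its barrier in the gas phase plus 3.8 kcal/mol stands for the one in the conductor-like model of acetonitrile; the margin that goes with the estimate is 1.7 kcal/mol, the farthest that the span runs from its median; the margin is as wide as the shift scatters in the class and says nothing of a model's accuracy. Worked through for this step, 13.9 kcal/mol plus 3.8 kcal/mol equals 17.7 kcal/mol, beside 18.4 kcal/mol computed in the conductor-like model of acetonitrile, so that 0.7 kcal/mol lies between the two, inside the margin; with nothing added the gap would be 4.5 kcal/mol.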